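A: The forecaster saw the structures, the bonds that change, the level and the medium. It saw no number of the calculation.

B: Then put the step on the table.

A: Here it is: `C[C:9]1=[CH:6][CH2:10][C:4](C(=O)C(F)(F)F)=[CH:11][CH2:5]1>>C[c:9]1[cH:6][cH:10][c:4](C(=O)C(F)(F)F)[cH:11][cH:5]1.[H][H]`.

B: Read me the ring before anything else.

A: The ring has six atoms. C10 and C5 are its two saturated carbons, opposite each other, and each carries one of the departing hydrogens: H10 on C10, H5 on C5. C9 bears the methyl group and C4 bears the trifluoroacetyl group. The drawn double bonds are C6-C9 and C11-C4. One bond forms, H10-H5, and two break, H10-C10 and C5-H5. The step drawn here, read from left to right, is a loss of dihydrogen from a cyclohexa-1,4-diene to an arene.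

B: What did the forecaster make of that drawing?

A: The forecaster reasoned that all three bonds would change in one motion. It reasoned that two strong carbon-hydrogen bonds would have to stretch before the new bond and the arene could pay them back, and that this cost would set the barrier. It guessed a value for the barrier from that cost.

B: And the geometry at the top?

A: The forecaster expected both carbon-hydrogen bonds to be clearly stretched at the transition state. It expected H10-H5 to be formed yet still elongated compared with free dihydrogen. It guessed a length for each of H10-H5 and H10-C10. The forecaster concluded that this balance of partly broken and partly formed bonds would put the transition state in the middle of the path.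

B: Let us go to the calculation. What do the two leaving bonds look like in the diene?

A: The optimised diene has H10-C10 measuring 1.11 Å at the reactant end of the path, along with C5-H5 measuring 1.11 Å.

B: And at the saddle point, taking the bond to C10 on its own?

A: The calculation places H10-C10 measuring 1.50 Å at the transition state. The forecast of 1.45 Å for H10-C10 turned out 0.05 Å too short, which counts as a hit.

B: What about the matching bond across the ring?

A: Its partner is C5-H5 measuring 1.52 Å. H10-C10 at the transition state, 1.50 Å, and C5-H5, 1.52 Å, are about the same.

B: Now the bond between the two hydrogens.

A: The free molecule at the far end has H10-H5 measuring 0.76 Å at the product end of the path. The saddle structure has H10-H5 measuring 1.02 Å at the transition state. The forecast of 1.05 Å for H10-H5 turned out 0.03 Å too long, which counts as a hit.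

B: Lengths are one measure. What about the bonding?

A: Here bond orders are Wiberg bond orders in the IAO basis and charges are IAO charges, at B3LYP-D3(BJ)/def2-SVP. The three bonds that form and break stand at H10-H5 with a bond order of 0.43 at the transition state, H10-C10 with a bond order of 0.46 and C5-H5 with a bond order of 0.44.

B: And the ring bonds?

A: Beside C10 the calculation has C10-C6 with a bond order of 1.20 and C10-C4 with a bond order of 1.15. Beside C5 it has C9-C5 with a bond order of 1.16 and C5-C11 with a bond order of 1.22. The two drawn double bonds come out as C6-C9 with a bond order of 1.66 and C11-C4 with a bond order of 1.57.

B: So where on the path does the saddle point lie?

A: The three forming and breaking bonds have made 49% of their change in bond order on average. The blind forecast that the transition state would be central holds: the transition state is central. Along the path C5-H5 and H10-C10 change together. The path has a single stage.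

B: What do the two departing hydrogens do to their charges?

A: The calculation pairs H10 with a charge of 0.15 e at the reactant end of the path with H10 with a charge of 0.03 e at the transition state. Its partner shows H5 with a charge of 0.14 e at the reactant end of the path and H5 with a charge of 0.05 e at the transition state.

B: Now the energies, and the terms they are quoted in.

A: Unless something else is named, barriers are counted from the minimum at the reactant end of the path and given in electronic energy with zero-point energy, in the gas phase, at ωB97M-V/def2-TZVP//B3LYP-D3(BJ)/def2-SVP. The whole step carries a reaction energy of -4.0 kcal/mol in electronic energy with zero-point energy between the minima at the two ends of the path at ωB97M-V/def2-TZVP//B3LYP-D3(BJ)/def2-SVP in the gas phase.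

B: Does a continuum medium shift the climb?

A: At B3LYP-D3(BJ)/def2-SVP, in electronic energy, the SMD (solvation model based on density) continuum model of acetonitrile in place of the gas phase moves the barrier, counted from the reactant at its lowest located minimum, by 0.3 kcal/mol: the two values count as about the same.

B: How high is the climb across the methods, then?

A: One set of structures, the saddle point and the minima on both sides as optimised at B3LYP-D3(BJ)/def2-SVP, gives a barrier in electronic energy with zero-point energy above the minimum at the reactant end of the path in the gas phase of 41.8 kcal/mol at B3LYP-D3(BJ)/def2-SVP, 46.9 kcal/mol at B3LYP/6-31G(d), 42.4 kcal/mol at B3LYP-D3(BJ)/def2-TZVP, 46.8 kcal/mol at M06-2X/def2-TZVP and 45.8 kcal/mol at ωB97M-V/def2-TZVP. The blind forecast of 42.0 kcal/mol for the barrier in electronic energy with zero-point energy above the minimum at the reactant end of the path at ωB97M-V/def2-TZVP//B3LYP-D3(BJ)/def2-SVP in the gas phase turned out 3.8 kcal/mol too low.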